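What path does the step `C[C:4]1=[CH:7][CH2:6][N:3]=[N:9][CH2:2]1>>C[C:4]([CH:7]=[CH2:6])=[CH2:2].[N:3]#[N:9]` take, how high is its barrier, and in what order do its bonds change?

A methyl group sits on C4, and it is the one substituent on the ring. C4 is joined to C2 and to C7 within the ring, and C7 lies between C4 and C6. C2 is a methylene carbon that bears N9, and C6 is a methylene carbon that bears N3. C7 carries one hydrogen, and the two nitrogens carry none. The reactant `C[C:4]1=[CH:7][CH2:6][N:3]=[N:9][CH2:2]1` is a ring of six atoms, and no formal charge is drawn on any of them. As drawn, the ring holds two double bonds, C4-C7 and N3-N9, which stand opposite each other.

Two bonds must break: C6-N3 and C2-N9. C6-C7 rises to a double bond, and C4-C2 does the same. C7-C4 drops to a single bond, while N9-N3 gains triple-bond character. The drawn products are the diene `[CH2:6]=[CH:7][C:4](=[CH2:2])C` and `N#N`. The methyl group stays on C4 in the diene, where C4 also bears C2 and C7 bears C6. As drawn, from left to right, this step is a retro-Diels-Alder loss of dinitrogen from a 3,6-dihydropyridazine to a diene.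

The forecaster reasoned that the formation of dinitrogen would pull the reaction strongly forward. With so strong a pull the transition state should come early, and the ring should still be recognisable there. The forecaster judged the height of the barrier from that same pull. The forecaster thought that the methyl group would donate electrons and would slightly weaken the neighbouring C2-N9 bond. It expected C2-N9 to lengthen a little ahead of C6-N3. The forecaster pictured both bonds breaking in one concerted stage through a single transition state.

Three things remain to be settled along the path: where the top of the climb lies, what its height is, and how the two carbon-nitrogen bonds share the change. Two conventions apply from here on. Unless something else is named, an energy here is an electronic energy at B3LYP-D3(BJ)/def2-SVP in the gas phase, and a barrier is counted from the minimum at the reactant end of the path. By bond order is meant the Wiberg bond order in the IAO basis.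

Where, then, is the top of the climb? The transition state comes at 29% of the stretch of the path in which the bonds change. Looking at the two carbon-nitrogen bonds there, at 29% of the stretch of the path in which the bonds change the electronic energy at B3LYP-D3(BJ)/def2-SVP in the gas phase is 10.8 kcal/mol above the minimum at the reactant end of the path, with C6-N3 at 1.84 Å (bond order 0.58), C2-N9 at 1.85 Å (0.58). The calculation gives a barrier of 10.8 kcal/mol in electronic energy above the minimum at the reactant end of the path at B3LYP-D3(BJ)/def2-SVP in the gas phase. Right beside that comes a barrier of 13.9 kcal/mol in electronic energy above the minimum at the reactant end of the path at ωB97M-V/def2-TZVP//B3LYP-D3(BJ)/def2-SVP in the gas phase. As for the height, the blind forecast of 21.0 kcal/mol for the barrier in electronic energy above the minimum at the reactant end of the path at B3LYP-D3(BJ)/def2-SVP in the gas phase was 10.2 kcal/mol too high. The blind forecast that the transition state would be early holds: judged by how far the bond changes have come, the transition state is early.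

Next come the two carbon-nitrogen bonds measured against each other, at the saddle point and then along the stretch. C6-N3 and C2-N9 are about equally far along at the transition state. C6-N3 is half changed at 35% of the stretch of the path in which the bonds change; C2-N9 is half changed at 36% of that stretch. On the matter of sequence, the blind forecast that C2-N9 would change before C6-N3 along the path does not hold: along the path C6-N3 and C2-N9 change together. The forecast that the path would run in one stage holds: along the path the bonds change in one stage.

What is left of the two carbon-nitrogen bonds at the last point told here? At 97% of the stretch of the path in which the bonds change the electronic energy at B3LYP-D3(BJ)/def2-SVP in the gas phase is 19.3 kcal/mol below the minimum at the reactant end of the path, with C6-N3 at 2.51 Å (bond order 0.05), C2-N9 at 2.51 Å (0.06). The point at 97% of that stretch is not the path's end: its energy stands 10.5 kcal/mol above the minimum at the product end of the path. The step has a -29.8 kcal/mol reaction energy in electronic energy between the minima at the two ends of the path at B3LYP-D3(BJ)/def2-SVP in the gas phase.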